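The drawing `C[O:2][CH2:9][C:1](C)(C)[NH:7]C>>C[O:2][C:1](C)(C)[CH2:9][NH:7]C` has a methylene carbon, C9, bearing a methoxy group through O2, and right next to it a carbon, C1, bearing two methyl groups and the amine nitrogen N7. The steps classed with this one are steps that start from one molecule, taken from two public data sets and computed anew; they share one pattern of bonds with it: a carbon-nitrogen bond forms, a carbon-oxygen bond forms, a carbon-nitrogen bond breaks and a carbon-oxygen bond breaks. The class takes in which changing bonds share an atom and leaves out all else in a structure; in size the members go up to 10 non-hydrogen atoms. The reactant is an open chain, an ether and a secondary amine in one molecule. N7 bears one hydrogen and one methyl group, and O2 bears one methyl group. C1 bears no hydrogen, and C9 bears two. The chain between the two heteroatoms runs O2, C9, C1, N7, with the oxygen and the nitrogen on neighbouring carbons. Four bonds change in this step: C9-O2 breaks and C1-N7 breaks, while C9-N7 forms and C1-O2 forms. At the saddle point the reacting atoms form a ring of four atoms. In the product `C[NH:7][CH2:9][C:1](C)(C)[O:2]C` the new bonds put the methoxy oxygen O2 on C1 and the amine nitrogen N7 on the methylene carbon C9. Both barriers are electronic energies in the gas phase, counted from the minimum at the reactant end of the path, on geometries from B3LYP-D3(BJ)/def2-SVP. From M06-2X/def2-TZVP to ωB97M-V/def2-TZVP this step's barrier goes from 79.5 kcal/mol to 78.3 kcal/mol: by -1.2 kcal/mol. That move has a median of -2.1 kcal/mol in its class (107 steps computed alike) and runs from -3.6 kcal/mol to -0.8 kcal/mol in eight of ten: this step lies inside that span. Take the barrier at M06-2X/def2-TZVP of a next step computed alike and add the median of its class; the barrier at ωB97M-V/def2-TZVP should lie within 1.5 kcal/mol of that: of the steps counted, eight of ten or more bear that out. With nothing added this step's barriers at M06-2X/def2-TZVP and at ωB97M-V/def2-TZVP lie 1.2 kcal/mol apart; the sum with the median, 77.4 kcal/mol, is 0.9 kcal/mol off, within the allowance. This step is one of the 107 steps counted.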